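`CC(C)(C)[CH2:10]/[CH:4]=[CH:2]\[CH:11]=[CH:7]/[CH:9]=[CH2:5]>>CC(C)(C)/[CH:10]=[CH:4]/[CH:2]=[CH:11]\[CH:7]=[CH:9]/[CH3:5]`

`N#Cc1ccc([CH2:10]/[CH:4]=[CH:2]\[CH:11]=[CH:7]/[CH:9]=[CH2:5])cc1>>N#Cc1ccc(/[CH:10]=[CH:4]/[CH:2]=[CH:11]\[CH:7]=[CH:9]/[CH3:5])cc1`

Taken from left to right as drawn, the one reaction is a [1,7]-sigmatropic hydrogen shift and so is the other.

The single change between the two structures is the group on C10: the tert-butyl member carries a tert-butyl group there, the 4-cyanophenyl member a 4-cyanophenyl group. On the left-hand side of each reaction stands an open chain of seven carbons, read along C10, C4, C2, C11, C7, C9 and C5. C10 is a saturated carbon holding H10, and the chain ends at C5 in a methylene group. Double bonds lie at C4-C2, C11-C7 and C9-C5. On the right-hand side stands a chain of those seven carbons with a methyl end at C5, and H10 sits on that carbon. The right-hand side has the C5-H10 bond, which the left-hand side lacks, and the C10-H10 bond is gone. C10-C4 rises to a double bond, and so do C2-C11 and C7-C9. C4-C2 drops to a single bond, and so do C11-C7 and C9-C5. In both members, and on both sides, the changed group is bonded directly to C10, one of the atoms whose bonds change. In the tert-butyl member, C10 is joined to a carbon holding three methyl groups. In the 4-cyanophenyl member, C10 is joined to a carbon of a benzene ring, and the cyano group stands on the ring position para to that carbon.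

Which member has the lower, that is the more negative, reaction energy is said only for differences above 1.0 kcal/mol; reactants and products keep the structures optimised at B3LYP-D3(BJ)/def2-SVP, where their harmonic frequencies are computed as well; one definition serves both members: right-hand side less left-hand side, taken between the reactant and the product, each at its lowest located minimum; neither the level nor the medium changes: each number is a reaction energy at B3LYP-D3(BJ)/def2-SVP in the gas phase; each free energy is that of ideal gases at 1 atm and 298.15 K.

In electronic energy, -2.5 kcal/mol is computed as the reaction energy of the tert-butyl member, -8.0 kcal/mol as that of the 4-cyanophenyl member; the difference comes to 5.5 kcal/mol, and the lower value belongs to the 4-cyanophenyl member.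

The reaction energies in free energy are -3.2 kcal/mol (the tert-butyl member) and -8.0 kcal/mol (the 4-cyanophenyl member), so that the 4-cyanophenyl member lies 4.8 kcal/mol lower.

The difference, the 4-cyanophenyl member's reaction energy less the tert-butyl member's, is itself a reaction energy: that of a formal exchange, the 4-cyanophenyl member's reaction run forwards and the tert-butyl member's run backwards.

As the kind of energy changes, the tert-butyl member's reaction energy shifts by -0.7 kcal/mol, the 4-cyanophenyl member's by 0.0 kcal/mol; with its sign, the difference is -5.5 kcal/mol before and -4.8 kcal/mol after the change, 0.7 kcal/mol apart.

Within the class (140 counted pairs from 63 reactions), a pair's difference changes by a median of 0.5 kcal/mol, against 0.3 kcal/mol for a reaction energy alone, both as sizes; in eight pairs out of ten the change is 0.8 kcal/mol or less; of 90 pairs with a lower member in electronic energy, that member is still the lower in free energy in 80, the other one in none, and the call is too close in 10; this pair was itself counted.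

For a pair of the class that was not counted, the difference in electronic energy is kept as the estimate in free energy, with 0.8 kcal/mol either way covering eight cases out of ten; of the 90 ranked pairs the ranking survives in 80; single reaction energies are shifted no more than differences in this class: 0.3 kcal/mol against 0.5 kcal/mol in the median; whether the harmonic treatment is right in itself, these counts do not say.

This pair's own difference changes by 0.7 kcal/mol between the two settings, within the rule's 0.8 kcal/mol; in electronic energy as in free energy, the lower reaction energy belongs to the 4-cyanophenyl member.

How often such an estimate holds was counted on some computed cases of the class; for further cases it may hold less often.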